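Start with the groups in `CC(C)(C)/[CH:1]=[CH:4]/[CH2:8][O:7][C:3](C(Cl)(Cl)Cl)=[NH:5]>>CC(C)(C)[C@H:1]([CH:4]=[CH2:8])[NH:5][C:3](C(Cl)(Cl)Cl)=[O:7]`. C1 carries a tert-butyl group and one hydrogen, and a trans double bond joins it to C4. C4 carries one hydrogen and is joined to C8, a methylene carbon. C8 is bonded to O7, and O7 to C3. C3 carries a trichloromethyl group and a double bond to N5, and N5 carries one hydrogen. The reactant is an open-chain allylic trichloroacetimidate, and the atoms C1, C4, C8, O7, C3 and N5 make one chain with C1 and N5 at its two ends. In this single step, N5-C1 forms and O7-C8 breaks. C3-O7 rises to a double bond, and C8-C4 rises to a double bond. N5-C3 drops to a single bond, and C4-C1 drops to a single bond. The reacting atoms form a ring of six atoms at the transition state, a chair. The product is a trichloroacetamide: C1 now bears N5 and is a stereocentre, C8 is a methylene end on a double bond to C4, and C3 bears O7 as a carbonyl oxygen.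

For this reaction's class there is a card (a summary in numbers, counted over reactions of one class), made from 33 reactions that we computed ourselves; as drawn, each is a [3,3]-sigmatropic rearrangement of an allylic imidate to an amide (the Overman type); these reactions all start from an allyl trifluoroacetimidate with a group on the middle carbon, or an (E) or (Z) group on the far end carbon of the allyl part, or an allyl trichloroacetimidate with an (E) group on the far end carbon of the allyl part; where a reaction has more than one path, the card counts the one that passes through a chair-shaped saddle point. Energies are electronic energies at ωB97M-V/def2-TZVP//B3LYP-D3(BJ)/def2-SVP in the gas phase; a barrier counts from the minimum at the reactant end of the path. The card's median barrier is 34.1 kcal/mol, and eight of ten of its barriers lie between 27.9 kcal/mol and 38.6 kcal/mol. With each member left out in turn, the median of the others misses its barrier by 3.8 kcal/mol on the mean and comes within two kcal/mol for 33% of them. For this reaction, left out of the count, the card says 34.3 kcal/mol. Computed, this reaction's barrier comes to 33.5 kcal/mol. Held against the range that eight in ten of the card's barriers fill, this barrier lies inside it. The estimate missed by 0.8 kcal/mol, too high; that is smaller than the card's mean error of 3.8 kcal/mol. At the saddle point, in eight of ten of the card's reactions N5-C1 measures between 2.18 Å and 2.26 Å; the card's estimate is 2.22 Å, the calculated length 2.26 Å; in eight of ten of the card's reactions O7-C8 measures between 1.96 Å and 2.05 Å; the card's estimate is 2.01 Å, the calculated length 2.00 Å.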